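Take `[O:7]=[CH2:2].C[CH2:6][O:3]OO>>C[CH2:6][O:7][CH2:2][O:3]OO` as the first reaction and `[H]/N=[C:8](\OC=O)[C:11]#[N:5]>>N=[C:8](OC=O)[N+:5]#[C-:11]` as the second reaction. Which of the two, the insertion of formaldehyde into a carbon-oxygen bond of an ethyl compound with a chain of three oxygens, or the shift of a cyano group from attachment through its carbon to attachment through its nitrogen, has the higher barrier, and how does the gap between them compare when told in electronic energy and when told in free energy?

The first reaction starts from two separate molecules. One is formaldehyde, `[O:7]=[CH2:2]`: a lone carbon, C2, with two hydrogens and a double bond to the oxygen O7. The other, `C[CH2:6][O:3]OO`, is an ethyl group bound through its methylene carbon C6 to an unbranched chain of three oxygens; O3 is the oxygen attached to carbon, and the terminal oxygen carries a hydrogen. Neither molecule holds a ring or a formal charge.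

Reading across the arrow, C6 has exchanged one oxygen partner for another: it is bound to O3 on the left and to O7 on the right. The bond C6-O3 breaks. The new bond C6-O7 forms at the methylene end of the ethyl group, and the new bond C2-O3 forms at the carbon of formaldehyde. C2-O7 drops to a single bond. Two bonds form and one breaks in the same step. At the transition state the reacting atoms C2, O3, C6 and O7 form a ring of four atoms. The methyl end of the ethyl group is bonded in the same way on both sides of the arrow.

The product, `C[CH2:6][O:7][CH2:2][O:3]OO`, is one open chain: the ethyl group, then O7, then C2, now a methylene carbon flanked by two oxygens, then O3 with its two further oxygens and the terminal hydrogen. What was a carbonyl group at the start is an inner link of the chain at the end. The three oxygens come through as an unbroken run, now attached to a new carbon in place of the ethyl group. The formaldehyde unit has been slotted between C6 and O3.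

The second reaction starts from a single molecule, `[H]/N=[C:8](\OC=O)[C:11]#[N:5]`. Its centre is the carbon C8, which carries three groups: an imine nitrogen bearing a hydrogen, joined to C8 by a double bond; a formyloxy group, bound through its oxygen; and a cyano group, with C11 bound to C8 and a triple bond from C11 to N5. This molecule, too, is drawn with no ring and no formal charge.

In the product, `N=[C:8](OC=O)[N+:5]#[C-:11]`, C8 is bound to N5, and C11 has become the terminal atom of the group. The bond C8-C11 breaks and the new bond C8-N5 forms in the same step. At the transition state the reacting atoms C8, C11 and N5 form a ring of three atoms. The triple bond between the two atoms of the group is drawn on both sides of the arrow; what the drawing adds is a pair of formal charges, plus on N5 and minus on C11. The cyano group has turned end for end into an isocyano group. The imine nitrogen and the formyloxy group stand on C8 at both ends of the arrow, and the drawing gives them no new bonds.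

Read side by side, the two drawings share several features. Each ends in one molecule, and each holds seven heavy atoms on either side of its arrow. In each, a carbon trades one neighbour for another: an oxygen for an oxygen in the first reaction, a carbon for a nitrogen in the second. Each gathers its reacting atoms into a ring at the transition state, and neither product keeps that ring. The contrasts are just as plain to read. The first reaction is built from carbon and oxygen among its heavy atoms, while the second also holds two nitrogens. The first turns a carbonyl group into two single bonds and ends with no formal charge; the second ends with two formal charges. The ring of reacting atoms has four members in one and three in the other, and the bond that breaks joins carbon to oxygen in one and carbon to carbon in the other. Counting what enters each drawing and what is touched in it, two molecules go into the first reaction, one into the second reaction; in neither is a hydrogen among the atoms whose bonds form or break.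

The first reaction's barriers are counted from the separated molecules, the second's from the minimum at the reactant end of the path; all stand at ωB97M-V/def2-TZVP on geometries from B3LYP-D3(BJ)/def2-SVP in the gas phase. Temperature 298.15 K; zero-point and thermal terms from a frequency calculation at B3LYP-D3(BJ)/def2-SVP.

The barrier of the first reaction, kind by kind, in kcal/mol: 61.6 (electronic energy), 62.2 (with zero-point energy), 61.5 (enthalpy), 72.5 (free energy, harmonic, 1 atm), 71.0 (free energy, low modes after Grimme, 1 M). For the second reaction, in kcal/mol: 51.2 in electronic energy, 49.2 with zero-point energy, 49.0 as an enthalpy, 49.4 as a free energy (harmonic, 1 atm), 49.4 as a free energy (low modes after Grimme, 1 M).

At 298.15 K a move of the standard state from 1 atm to 1 M takes 1.9 kcal/mol (RT ln 24.46) off a free-energy barrier where two molecules become one saddle point, as in the first reaction; where one species goes in, as in the second reaction, it changes nothing. What is left of the last step once the standard state is set aside, about +0.3 in the first reaction and about 0.0 kcal/mol in the second, is the low modes' treatment after Grimme.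

For the insertion of formaldehyde and the shift of the cyano group, in electronic energy the first reaction's barrier is the higher by 10.4 kcal/mol, in free energy (low modes after Grimme, 1 M) by 21.6 kcal/mol: the gap has grown by 11.2 kcal/mol. The insertion joins formaldehyde to the ethyl compound, and the shift turns a cyano group end for end on its carbon. Zero-point energy changes the first reaction's barrier less the second's by +2.6, the step to enthalpy by -0.5, the step to free energy by +10.6 and the last step by -1.5 kcal/mol: +11.2 kcal/mol in all, from +10.4 kcal/mol in electronic energy to +21.6 kcal/mol in free energy (low modes after Grimme, 1 M); a plus raises the first reaction's barrier against the second's. Of the four steps the step to free energy moves the gap most; what the step to free energy gives, the last step takes back in part.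

Taking formaldehyde with the ethyl compound on one side and the cyano compound on the other, from enthalpy to free energy (harmonic, 1 atm) the first reaction's barrier shifts by +11.0 and the second reaction's by +0.4 kcal/mol; 10.6 kcal/mol lies between the two steps, and the higher one is the first reaction's. Formaldehyde and the ethyl compound are one structure at the saddle point of their reaction. The first reaction's step from enthalpy to free energy (harmonic, 1 atm), +11.0 kcal/mol, by its parts: +10.5 from translation, +4.0 from rotation, -3.5 kcal/mol from vibrations. One molecule goes into the cyano shift and is still one structure at its saddle point. The second reaction: translation 0.0, rotation +0.1, vibrations +0.3 kcal/mol: together the step of +0.4 kcal/mol from enthalpy to free energy (harmonic, 1 atm). Across the two drawings, translation and rotation, the motion of whole molecules, move the first reaction's barrier by +14.5 and the second reaction's by +0.1 kcal/mol: in the first reaction the vibrations give back a part of what the lost motion costs. Looking at the insertion and the shift, as in 100 of 100 pairs of this kind, the reaction from two molecules has the higher step from enthalpy to free energy. Two molecules that move and turn freely become one structure at the saddle point; motions of whole molecules become vibrations, entropy is lost, and at 298.15 K that loss raises the free-energy barrier. Reading each drawing on its own, the largest single step in size is the step from enthalpy to free energy (harmonic, 1 atm) in the first reaction, +11.0 kcal/mol, and the step from electronic energy to electronic energy with zero-point energy in the second, -2.0 kcal/mol.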